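`C[C@@H:6]1[S:3][CH:4]=[C:5]1C(=O)C(F)(F)F`

Question: how high is the barrier of this step, and which number does "the barrier" stand for?

S3-C6 is the bond that has to break, and no new bond forms between atoms that were apart, in the step drawn as `C[C@@H:6]1[S:3][CH:4]=[C:5]1C(=O)C(F)(F)F>>C/[CH:6]=[C:5](\C(=O)C(F)(F)F)[CH:4]=[S:3]`. As drawn, S3-C4 rises to a double bond, C5-C6 rises to a double bond, and C4-C5 drops to a single bond. The reactant is a four-membered ring. C6 bears the methyl group and C5 the trifluoroacetyl group. As drawn, from left to right, this step is a four-electron ring opening of a 2H-thiete.

How high does the saddle point lie? How does that figure move from one kind of energy to the next? From which minimum is it counted?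

Unless something else is named, barriers are counted from the reactant at its lowest located minimum and given in electronic energy, in the gas phase, at ωB97M-V/def2-TZVP//B3LYP-D3(BJ)/def2-SVP. For the opening of S3-C6, the calculation gives a 26.5 kcal/mol barrier at ωB97M-V/def2-TZVP//B3LYP-D3(BJ)/def2-SVP in the gas phase, in electronic energy, above the reactant at its lowest located minimum.

Zero-point energy is the vibrational energy that a molecule keeps even at its lowest vibrational level. With this term included, the saddle point stands at a 25.1 kcal/mol barrier at ωB97M-V/def2-TZVP//B3LYP-D3(BJ)/def2-SVP in the gas phase, in electronic energy with zero-point energy, above the reactant at its lowest located minimum. At B3LYP-D3(BJ)/def2-SVP in the gas phase, electronic energy with zero-point energy in place of electronic energy lowers the barrier, counted from the reactant at its lowest located minimum, by 1.4 kcal/mol.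

Enthalpy comes next, with a 25.1 kcal/mol barrier at ωB97M-V/def2-TZVP//B3LYP-D3(BJ)/def2-SVP in the gas phase, in enthalpy, above the reactant at its lowest located minimum. At B3LYP-D3(BJ)/def2-SVP in the gas phase, enthalpy in place of electronic energy lowers the barrier, counted from the reactant at its lowest located minimum, by 1.4 kcal/mol.

In free energy, the step has a 25.5 kcal/mol barrier at ωB97M-V/def2-TZVP//B3LYP-D3(BJ)/def2-SVP in the gas phase, in free energy (harmonic, 1 atm), above the reactant at its lowest located minimum. At B3LYP-D3(BJ)/def2-SVP in the gas phase, free energy (harmonic, 1 atm) in place of electronic energy moves the barrier, counted from the reactant at its lowest located minimum, by 1.0 kcal/mol: the two values count as about the same. Treating the low modes after Grimme gives a 25.3 kcal/mol barrier at ωB97M-V/def2-TZVP//B3LYP-D3(BJ)/def2-SVP in the gas phase, in free energy (low modes after Grimme, 1 atm), above the reactant at its lowest located minimum.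

The standard state is the remaining choice. With the other standard state, the harmonic treatment comes to a 25.5 kcal/mol barrier at ωB97M-V/def2-TZVP//B3LYP-D3(BJ)/def2-SVP in the gas phase, in free energy (harmonic, 1 M), above the reactant at its lowest located minimum. The treatment of the low modes comes to a 25.3 kcal/mol barrier at ωB97M-V/def2-TZVP//B3LYP-D3(BJ)/def2-SVP in the gas phase, in free energy (low modes after Grimme, 1 M), above the reactant at its lowest located minimum.

The starting point remains. This step has one reactant, so there are no separated partners to count from. The minimum at the reactant end of the path is a starting point of its own, and from it the calculation has a 26.5 kcal/mol barrier at ωB97M-V/def2-TZVP//B3LYP-D3(BJ)/def2-SVP in the gas phase, in electronic energy, above the minimum at the reactant end of the path.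

Where does the step lead? The step has a 6.2 kcal/mol reaction energy at ωB97M-V/def2-TZVP//B3LYP-D3(BJ)/def2-SVP in the gas phase, in electronic energy, between the minima at the two ends of the path. The step also shows a 2.0 kcal/mol reaction energy at B3LYP-D3(BJ)/def2-SVP in the gas phase, in electronic energy, between the minima at the two ends of the path.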